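`CC[C:6](=[O:9])/[C:8](c1ncco1)=[C:4](/C)[O:7][C:2](C)=O`

The structures as drawn put an ethyl group on C6 and a methyl group on C4, and the carbon between them, C8, carries an oxazole ring, attached through the ring carbon that stands between the ring nitrogen and the ring oxygen. The reaction as drawn is `CC[C:6](=[O:9])/[C:8](c1ncco1)=[C:4](/C)[O:7][C:2](C)=O>>CC/[C:6]([O:9][C:2](C)=O)=[C:8](\c1ncco1)[C:4](C)=[O:7]`. As drawn, from left to right, this step is a 1,5-shift of an acyl group between the two oxygens of an enol ester of a 1,3-dicarbonyl compound.

In the reactant, `CC[C:6](=[O:9])/[C:8](=[C:4](/C)[O:7][C:2](C)=O)c1ncco1`, C6 is a ketone carbon: it holds O9 by a double bond, and its single bonds run to the ethyl group and to C8. A double bond joins C8 to C4. Besides its methyl group, C4 bears the oxygen O7, and O7 carries the acetyl group, whose carbonyl carbon is C2. The atoms O9, C6, C8, C4 and O7 make a chain of five, with C2 attached at the O7 end. None of C4, C6 and C8 carries a hydrogen. Reactant and product are isomers.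

Six bonds change as drawn. The O7-C2 bond breaks and the O9-C2 bond forms. The other four change order within the chain: C4-O7 rises to a double bond, C6-C8 rises to a double bond, O9-C6 drops to a single bond, and C8-C4 drops to a single bond. The oxazole ring, the ethyl group and both methyl groups keep their bonds as drawn. What is new in the product, `CC/[C:6]([O:9][C:2](C)=O)=[C:8](/[C:4](C)=[O:7])c1ncco1`, is the acetyl group on O9, the ketone at C4, and the double bond from C6 to C8, which makes C6 the ester-bearing alkene carbon.

The geometries come from B3LYP-D3(BJ)/def2-SVP; the barriers, electronic energies in the gas phase, count from the reactant at its lowest located minimum. From B3LYP-D3(BJ)/def2-SVP to B3LYP-D3(BJ)/def2-TZVP this step's barrier goes from 10.8 kcal/mol to 11.4 kcal/mol: by +0.6 kcal/mol. The 160 steps of its class computed alike show -0.1 kcal/mol in the median for that change, eight of ten between -0.5 kcal/mol and +0.7 kcal/mol: this step lies inside that span. Between B3LYP-D3(BJ)/def2-SVP and B3LYP-D3(BJ)/def2-TZVP the class's median move is small, -0.1 kcal/mol: on a next step of this class computed alike it is the allowance that counts: 0.8 kcal/mol around the barrier at B3LYP-D3(BJ)/def2-SVP with the median added, as in eight of ten or more of these steps. Tried on this step: 10.7 kcal/mol expected, 11.4 kcal/mol found at B3LYP-D3(BJ)/def2-TZVP: off by 0.7 kcal/mol, inside the allowance.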